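Notes to myself on this one, starting at the reactant end of the path, where every bond stands as drawn in the reactant `CC[C@H:7]([CH2:2][O:9][C:4](=[S:6])SC)C(=O)OC`. C7 is a stereocentre carrying four different groups: an ethyl group, the methyl ester group, H7 and the methylene carbon C2. C2 is bonded to O9, O9 to C4, and C4 bears S6 through a double bond, plus a methylthio group. The whole step as drawn, with labels: `CC[C@@H:7](C(=O)OC)[CH2:2][O:9][C:4](SC)=[S:6]>>CC[C:7](C(=O)OC)=[CH2:2].CS[C:4](=[O:9])[SH:6]`.

The step drawn here, read from left to right, is a Chugaev elimination.

Reading across the arrow, H7 moves from C7 to S6. That means H7-S6 forms while H7-C7 breaks, and C2-O9 breaks too. C7-C2 rises to a double bond, giving the alkene `[CH2:2]=[C:7](CC)C(=O)OC`. On the other fragment O9-C4 rises to a double bond and C4-S6 drops to a single bond, which leaves `CS[C:4](=[O:9])[SH:6]` with the former H7 on S6. The ester group and the methylthio group stay as drawn on both sides. Counting round the reacting atoms, H7, C7, C2, O9, C4 and S6 make a ring of six atoms at the transition state. The shape there is s-cis: the carbonyl group on C7 has its oxygen on the same side of its bond to C7 as the forming double bond C7-C2.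

What I want to follow along the path is those three drawn bonds, and how high the climb goes. Conventions, written down once. Unless something else is named, barriers are counted from the minimum at the reactant end of the path and given in electronic energy, in the gas phase, at B3LYP-D3(BJ)/def2-SVP. Also, by bond order is meant the Wiberg bond order in the IAO basis, by charge the IAO charge.

On the climb, take H7 between C7 and S6, and O9 on C2: the point at 25% of the stretch of the path in which the bonds change has an electronic energy at B3LYP-D3(BJ)/def2-SVP in the gas phase of 15.3 kcal/mol above the minimum at the reactant end of the path, with 2.10 Å for H7-S6 (bond order 0.08), 1.10 Å for H7-C7 (0.81), 1.47 Å for C2-O9 (0.88).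

Where does the transition state lie? 74% of the stretch of the path in which the bonds change lies before the transition state.

How high is it? The climb comes out as a 35.2 kcal/mol barrier at B3LYP-D3(BJ)/def2-SVP in the gas phase, in electronic energy, above the minimum at the reactant end of the path. Beside it stands a 41.2 kcal/mol barrier at ωB97M-V/def2-TZVP//B3LYP-D3(BJ)/def2-SVP in the gas phase, in electronic energy, above the minimum at the reactant end of the path.

And judged by the bonds themselves? Judged by how far the bond changes have come at the transition state, 48% on average (under 40% early, over 60% late), the transition state is central; the per cent of the stretch says where it lies on the way, which is another measure.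

Along the path the bonds change in one stage. H7 has to pass from C7 to S6, so the pair to ask about is the two bonds at H7. Do H7-C7 and H7-S6 change together, or one after the other? Along the path H7-C7 and H7-S6 change together. Bond by bond, H7-C7 reaches half of its change at 75% of the stretch of the path in which the bonds change, H7-S6 reaches half of its change at 76% of that stretch, and C2-O9 reaches half of its change at 72% of that stretch.

Back to H7 between C7 and S6, and to O9 on C2: the point at 75% of the stretch of the path in which the bonds change has an electronic energy at B3LYP-D3(BJ)/def2-SVP in the gas phase of 35.1 kcal/mol above the minimum at the reactant end of the path, with 1.68 Å for H7-S6 (bond order 0.44), 1.33 Å for H7-C7 (0.44), 1.97 Å for C2-O9 (0.36).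

From the point at 75% of that stretch the energy has 32.7 kcal/mol yet to fall to the minimum at the product end of the path. The step has a reaction energy of 2.4 kcal/mol at B3LYP-D3(BJ)/def2-SVP in the gas phase, in electronic energy, between the minima at the two ends of the path.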